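The forecaster saw the structures and the bonds that change; it saw no energy, no length and no charge. The step as drawn is `CC(=O)C[CH2:9][c:1]1[n:7][o:2][c:3](=O)[o:4]1>>CC(=O)C[CH2:9][N:7]=[C:1]=[O:4].O=[C:3]=[O:2]`. As drawn, from left to right, this step is a loss of carbon dioxide from a dioxazolone to an isocyanate (the Lossen type). The reactant holds a five-membered ring, and around that ring run C1, N7, O2, C3 and O4. C3 carries a further carbonyl oxygen outside the ring. A side chain with a methyl ketone reaches the ring through C9, which is bonded to C1. As drawn, C9-N7 forms, while C9-C1, N7-O2 and C3-O4 break. C1 stays bonded to N7 and O4 as the central carbon of the isocyanate, and C3 leaves with O2 as carbon dioxide.

The forecaster reasoned that the weak N7-O2 bond would be the first casualty. That bond was expected to be stretched beyond a normal single bond yet not severed. The new C9-N7 bond should still be long and only partly formed at the transition state. The forecaster judged that a simple primary carbon with a remote ketone would neither stabilize nor strongly destabilize the positive character developing at C1 and N7. The forecaster expected the barrier to sit where the thermal decomposition of such heterocycles would typically lie. The forecaster concluded that the transition state would be central because N7-O2 cleavage would be advanced while C9-N7 formation and carbon dioxide release would be incomplete.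

The calculation starts from a fixed convention: unless something else is named, an energy here is an electronic energy at ωB97M-V/def2-TZVP on geometries from B3LYP-D3(BJ)/def2-SVP in the gas phase, and a barrier is counted from the reactant at its lowest located minimum. The energy balance of the step comes first, with a reaction energy in electronic energy between the separate, relaxed molecules of the two sides at ωB97M-V/def2-TZVP//B3LYP-D3(BJ)/def2-SVP in the gas phase that comes to -35.4 kcal/mol. The surrounding medium can be tested next. Going from the gas phase to the SMD (solvation model based on density) continuum model of toluene at B3LYP-D3(BJ)/def2-SVP, in electronic energy, moves the barrier, counted from the reactant at its lowest located minimum, by 0.6 kcal/mol, which counts as about the same. Going from the gas phase to the SMD (solvation model based on density) continuum model of acetonitrile at B3LYP-D3(BJ)/def2-SVP, in electronic energy, moves the barrier, counted from the reactant at its lowest located minimum, by 0.9 kcal/mol, which counts as about the same. Now the height of the climb across several functionals. With the saddle point and the minima on both sides kept as optimised at B3LYP-D3(BJ)/def2-SVP, the barrier in electronic energy above the reactant at its lowest located minimum in the gas phase comes to 39.7 kcal/mol at B3LYP-D3(BJ)/def2-SVP, 39.1 kcal/mol at B3LYP-D3(BJ)/6-31G(d), 49.9 kcal/mol at M06-2X/6-31G(d), 45.0 kcal/mol at PBE0-D3(BJ)/def2-TZVP and 43.0 kcal/mol at ωB97M-V/def2-TZVP. The blind forecast of 32.0 kcal/mol for the barrier in electronic energy above the reactant at its lowest located minimum at ωB97M-V/def2-TZVP//B3LYP-D3(BJ)/def2-SVP in the gas phase was 11.0 kcal/mol too low.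

The geometry of the saddle point, which has a single imaginary frequency of 393i cm-1, can be read bond by bond. Across the ring, the calculation has an N7-O2 distance of 1.41 Å at the reactant end of the path and an N7-O2 distance of 1.93 Å at the transition state. The forecast of 1.85 Å for N7-O2 was 0.08 Å too short, which counts as a hit. The new bond to nitrogen stands at a C9-N7 distance of 2.20 Å, against a C9-N7 distance of 1.44 Å at the product end of the path. The blind forecast of 2.05 Å for C9-N7 at the transition state was 0.15 Å too short, which counts as a hit. The old bond of the migrating carbon has a C9-C1 distance of 1.48 Å at the reactant end of the path and a C9-C1 distance of 1.56 Å at the transition state. The ring bond on the other side of the oxygen O4 has a C3-O4 distance of 1.39 Å at the reactant end of the path and a C3-O4 distance of 2.21 Å at the transition state.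

The motion across the saddle divides among these four bonds. Of the stretching of the four forming and breaking bonds in the imaginary mode, N7-O2 makes up 46%, and of the stretching of the four forming and breaking bonds in the imaginary mode, C3-O4 makes up 36%. Of the stretching of the four forming and breaking bonds in the imaginary mode, C9-N7 makes up 15%, and of the stretching of the four forming and breaking bonds in the imaginary mode, C9-C1 makes up 3%.

Electron counts give a second view of the same structure, and the charges are IAO charges and the bond orders are of Wiberg's kind, in the IAO basis, at B3LYP-D3(BJ)/def2-SVP. The two bonds at C9 carry a bond order of 0.15 for C9-N7 at the transition state and a bond order of 0.82 for C9-C1. The bond order of C3-O4 at the transition state, 0.16, is smaller than that of N7-O2, 0.34. Two other ring bonds show a bond order of 1.52 for C1-O4 at the transition state and a bond order of 1.70 for O2-C3. The ring oxygen O4 appears as O4 with a charge of -0.31 e at the reactant end of the path and O4 with a charge of -0.49 e at the transition state. Its partner O2 appears as O2 with a charge of -0.22 e at the reactant end of the path and O2 with a charge of -0.29 e at the transition state.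

Progress along each bond comes next. C9-N7 has covered 14% of the way to its product bond order, and C9-C1 has covered 19% of the way to its product bond order. N7-O2 has covered 65% of the way to its product bond order, and C3-O4 has covered 84% of the way to its product bond order. The forecaster's guess that N7-O2 would be the first casualty does not hold: C3-O4 is further broken at the transition state. Along the path C9-N7 lags behind N7-O2, and along the path C9-C1 lags behind C3-O4. The four forming and breaking bonds have made 46% of their change in bond order on average at the transition state. The path runs in one stage. As to the look of the transition state, the blind forecast that the transition state would be central holds: the saddle point is central.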